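In `Cl[C:6][CH2:2]c1ccco1>>Cl/[CH:6]=[CH:2]/c1ccco1`, H2-C6 forms and H2-C2 breaks. As drawn, from left to right, this step is a 1,2-shift of hydrogen in a singlet carbene. The reactant, `Cl[C:6][CH2:2]c1ccco1`, is a two-carbon chain with a chlorine atom at one end and a furan ring at the other. C6 is the chain end with the chlorine: it has two bonds, one to the chlorine and one to C2, and it bears no hydrogen. C2 is the neighbouring carbon, a methylene group with four bonds: one to C6, one to a ring carbon of the furan, one to H2 and one to a second hydrogen that carries no label. The furan is a five-membered ring of four carbons and one oxygen, and it is joined to C2 through the ring carbon next to the oxygen. Reactant and product are isomers, and neither carries a formal charge. H2 is the one hydrogen that changes its partner. C2-C6, a single bond in the reactant, rises to a double bond. The chlorine remains on C6, the furan ring and the unnamed hydrogen remain on C2, and neither the carbon-chlorine bond nor any bond of the ring is among the bonds that change. The product, `Cl/[CH:6]=[CH:2]/c1ccco1`, is an alkene: new in it are the bond from C6 to H2 and the double bond between C2 and C6, which has the chlorine and the furan ring drawn trans to each other. Counted from the reactant at its lowest located minimum; in this class one molecule passes through the saddle point; all at B3LYP-D3(BJ)/def2-SVP in the gas phase, the geometries and harmonic frequencies too. Added here is the change in zero-point energy, the energy that a molecule's vibrations keep even at absolute zero. This reaction's barrier: 8.3 kcal/mol in electronic energy, 6.3 kcal/mol with zero-point energy; the correction is -2.0 kcal/mol. 117 reactions counted for the class: a median correction of -2.0 kcal/mol, four in five between -2.6 kcal/mol and -1.6 kcal/mol. Taking 2.0 kcal/mol off the electronic barrier of each of these reactions gave the one with zero-point energy to within 0.6 kcal/mol in at least four cases in five: the margin to keep. 8.3 kcal/mol less 2.0 kcal/mol leaves 6.3 kcal/mol; computed: 6.3 kcal/mol; the gap, 0.0 kcal/mol, lies inside the margin.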